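Take two reactions of one aldehyde, `O=CCC(F)F`, with two five-membered rings that differ in a single group. The methoxy member is drawn as `CO[c:7]1o[cH:3][cH:5][cH:9]1.FC(F)C[CH:1]=[O:6]>>CO[C@:7]12O[C@H:3]([CH:5]=[CH:9]1)[C@H:1](CC(F)F)[O:6]2`, and the bromo member as `Br[c:7]1o[cH:3][cH:5][cH:9]1.FC(F)C[CH:1]=[O:6]>>FC(F)C[C@H:1]1[C@@H:3]2O[C@@:7](Br)([CH:9]=[CH:5]2)[O:6]1`. What can be read here with no calculation at all? In both drawings C1 of the aldehyde ends up bonded to C3 of the ring, and O6 of the aldehyde ends up bonded to C7, so two bonds form: C3-C1 and C7-O6. C1-O6 drops to a single bond. In the ring, C3-C5 and C9-C7 each drop to a single bond, and C5-C9 rises to a double bond. The same changes are drawn for the two remaining rings, `CSc1ccco1` of the methylthio member and `c1ccc(-c2ccco2)cc1` of the phenyl member. In all four the reacting atoms form a ring of six atoms at the transition state.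

What differs, then? Only the group on C7, the ring carbon that takes up O6. The methoxy member and the methylthio member hold that group through oxygen and through sulfur, each carrying a methyl group. The phenyl member holds it through a carbon of a second ring, and the bromo member has a single bromine atom there. The group thus sits directly on one of the two ring atoms that gain a new bond, and the other such atom, C3, carries hydrogen in every member.

Two things have to be known before anything can be compared: how high each barrier is, and what else changes from member to member along with it. What follows is electronic energy at ωB97M-V/def2-TZVP on geometries from B3LYP-D3(BJ)/def2-SVP in the gas phase, with each barrier counted from the separated molecules, wherever nothing else is named. The members are compared by their endo transition states, and the exo ones are left out. In the calculation, in rising order of the barrier in electronic energy above the separated molecules at ωB97M-V/def2-TZVP//B3LYP-D3(BJ)/def2-SVP in the gas phase: the methoxy member, 12.7 kcal/mol; the methylthio member, 18.5 kcal/mol; the phenyl member, 22.7 kcal/mol; the bromo member, 24.0 kcal/mol. The span comes out as a range of 11.3 kcal/mol between the lowest and the highest value of the barrier in electronic energy above the separated molecules at ωB97M-V/def2-TZVP//B3LYP-D3(BJ)/def2-SVP in the gas phase in the series.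

A sceptic next asks about the transition states themselves. Charges are IAO charges and bond orders are Wiberg bond orders in the IAO basis, at B3LYP-D3(BJ)/def2-SVP. The transition state is central in all four members. Which of the two new bonds has come further? At the transition state of the methoxy member, C3-C1 is further along than C7-O6, and C3-C1 is further along than C7-O6 at the transition state of the bromo member. Likewise, at the transition state of the methylthio member, C7-O6 is less advanced than C3-C1, and C3-C1 is further along than C7-O6 at the transition state of the phenyl member. For the bond to C1, in rising order of the length of C3-C1 at the transition state: the phenyl member, 1.76 Å, and the methylthio member, 1.77 Å, about the same; the bromo member, 1.82 Å, and the methoxy member, 1.83 Å, about the same. For the bond to O6, in rising order of the length of C7-O6 at the transition state: the bromo member, 2.05 Å, and the phenyl member, 2.06 Å, about the same; the methylthio member, 2.14 Å; the methoxy member, 2.19 Å. Does that distance go along with the barrier?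

Among the four members, in every pair that differs in both, the lower barrier in electronic energy above the separated molecules at ωB97M-V/def2-TZVP//B3LYP-D3(BJ)/def2-SVP in the gas phase goes with the longer C7-O6 distance at the transition state; in one further pair the barrier differs though that distance does not.

The next thing to know is the charge on C7, the atom that bears the group. In the optimised structures, in rising order of the charge on C7 at the transition state: the methylthio member, 0.17 e; the bromo member, 0.22 e; the phenyl member, 0.32 e; the methoxy member, 0.49 e. Does this charge go along with the barrier?

Among the four members, in four of the six pairs that differ in both, the lower barrier in electronic energy above the separated molecules at ωB97M-V/def2-TZVP//B3LYP-D3(BJ)/def2-SVP in the gas phase goes with the more positive charge on C7 at the transition state, in the other two with the less positive: the two do not go one way together.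

Now the reaction energies. Across the series, in rising order of the reaction energy in electronic energy between the separate, relaxed molecules of the two sides at ωB97M-V/def2-TZVP//B3LYP-D3(BJ)/def2-SVP in the gas phase: the methoxy member, -8.2 kcal/mol; the bromo member, -2.1 kcal/mol, and the methylthio member, -1.4 kcal/mol, about the same; the phenyl member, 1.1 kcal/mol. Does the reaction energy go along with the barrier?

Among the four members, in four of the five pairs that differ in both, the lower barrier in electronic energy above the separated molecules at ωB97M-V/def2-TZVP//B3LYP-D3(BJ)/def2-SVP in the gas phase goes with the lower reaction energy between the separate, relaxed molecules of the two sides, in the other one with the higher; in one further pair the barrier differs though the reaction energy does not.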